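`O=[C:7]=[C:8](Cl)Cl.COC(=O)[C:9]#[C:2]C(C)(C)C`

Two bonds have to be made at the board today, C8-C9 and C7-C2, and we write the step out with its labels: `O=[C:7]=[C:8](Cl)Cl.COC(=O)[C:9]#[C:2]C(C)(C)C>>COC(=O)[C:9]1=[C:2](C(C)(C)C)[C:7](=O)[C:8]1(Cl)Cl`. On the left, C7 is the ketene carbon that bears the oxygen, and C8 carries the two chlorines. C9 carries the ester group and C2 the tert-butyl group, with a triple bond between them. C8-C7 drops to a single bond. In the drawing, C2-C9 stands as a triple bond on the left and as the double bond of the ring on the right. Every atom on the left stays in the product, which has a four-membered ring. As drawn, from left to right, this step is a [2+2] cycloaddition of a ketene with an alkyne to a cyclobutenone.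

What we want from the saddle point of this step is one number, and we have to ask which one. How high is the barrier? Which kind of energy do we quote, and from which zero? How far does the figure move when the kind of energy changes, and how far when the level changes on the same geometries?

We fix the convention on the board: unless something else is named, barriers are counted from the complex of the two partners and given in electronic energy, in the gas phase, at ωB97M-V/def2-TZVP//B3LYP-D3(BJ)/def2-SVP. For our saddle point the calculation gives a 22.4 kcal/mol barrier in electronic energy above the complex of the two partners at ωB97M-V/def2-TZVP//B3LYP-D3(BJ)/def2-SVP in the gas phase.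

Now we walk along the kinds of energy, one line at a time. The next line carries the zero-point energy, and there we write a 22.0 kcal/mol barrier in electronic energy with zero-point energy above the complex of the two partners at ωB97M-V/def2-TZVP//B3LYP-D3(BJ)/def2-SVP in the gas phase. The enthalpy line has a 21.1 kcal/mol barrier in enthalpy above the complex of the two partners at ωB97M-V/def2-TZVP//B3LYP-D3(BJ)/def2-SVP in the gas phase. Going on to free energy with harmonic modes, we arrive at a 24.5 kcal/mol barrier in free energy (harmonic, 1 atm) above the complex of the two partners at ωB97M-V/def2-TZVP//B3LYP-D3(BJ)/def2-SVP in the gas phase. The low modes get their own treatment on the line below, which holds a 23.5 kcal/mol barrier in free energy (low modes after Grimme, 1 atm) above the complex of the two partners at ωB97M-V/def2-TZVP//B3LYP-D3(BJ)/def2-SVP in the gas phase. The standard state is the reference concentration or pressure to which the free energy of each dissolved species is referred. Changing the standard state, we write a 24.5 kcal/mol barrier in free energy (harmonic, 1 M) above the complex of the two partners at ωB97M-V/def2-TZVP//B3LYP-D3(BJ)/def2-SVP in the gas phase and a 23.5 kcal/mol barrier in free energy (low modes after Grimme, 1 M) above the complex of the two partners at ωB97M-V/def2-TZVP//B3LYP-D3(BJ)/def2-SVP in the gas phase.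

Now we keep the geometries and change the method. On those same structures, the barrier in electronic energy above the complex of the two partners in the gas phase, always with the saddle point and the minima on both sides as optimised at B3LYP-D3(BJ)/def2-SVP, comes to 18.8 kcal/mol at B3LYP-D3(BJ)/def2-SVP, 17.4 kcal/mol at B3LYP/6-31G(d), 18.9 kcal/mol at B3LYP-D3(BJ)/def2-TZVP, 22.0 kcal/mol at M06-2X/6-311+G(d,p) and 22.4 kcal/mol at ωB97M-V/def2-TZVP. We take the changes in turn against the level of the geometry. On the first line, in electronic energy in the gas phase, the change from B3LYP-D3(BJ)/def2-SVP to B3LYP-D3(BJ)/def2-TZVP//B3LYP-D3(BJ)/def2-SVP moves the barrier, counted from the complex of the two partners, by 0.1 kcal/mol: the two values count as about the same. On the second line, in electronic energy in the gas phase, the change from B3LYP-D3(BJ)/def2-SVP to B3LYP/6-31G(d)//B3LYP-D3(BJ)/def2-SVP lowers the barrier, counted from the complex of the two partners, by 1.4 kcal/mol. And on the third line, in electronic energy in the gas phase, the change from B3LYP-D3(BJ)/def2-SVP to M06-2X/6-311+G(d,p)//B3LYP-D3(BJ)/def2-SVP raises the barrier, counted from the complex of the two partners, by 3.2 kcal/mol.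

Where does the step lead? The path ends at the product, `COC(=O)C1=C(C(C)(C)C)C(=O)C1(Cl)Cl`. The calculation finds a reaction energy that comes to -51.6 kcal/mol in electronic energy between the minima at the two ends of the path at ωB97M-V/def2-TZVP//B3LYP-D3(BJ)/def2-SVP in the gas phase. The step has a reaction energy that comes to -50.7 kcal/mol in electronic energy between the minima at the two ends of the path at B3LYP-D3(BJ)/def2-SVP in the gas phase.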